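Ring first: at the endo saddle point of `FC(F)(F)/[CH:8]=[CH:4]/[CH:3]=[CH2:5].O=C1OCC[C:2]1=[CH2:6]>>O=C1OCC[C@@:2]12[CH2:5][CH:3]=[CH:4][C@@H:8](C(F)(F)F)[CH2:6]2` the reacting atoms form a ring of six, running C2, C5, C3, C4, C8, C6 and back to C2. As drawn, from left to right, this step is a Diels-Alder reaction.

Reading the drawing, the chain C5, C3, C4, C8 carries the trifluoromethyl group on C8. C2 is bonded to the carbonyl carbon of the five-membered ring, and C6 is the methylene end of its double bond. C5-C2 forms and C8-C6 forms. C3-C4 rises to a double bond, while C5-C3, C4-C8 and C2-C6 each drop to a single bond. In the product, C2 belongs to the five-membered ring and to a new six-membered ring.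

The saddle point and the minima on both sides were optimised at B3LYP-D3(BJ)/def2-SVP, and every other level here is a single point on those geometries. How high is the barrier at the geometry's own level? What does each of the other levels give for this one saddle point? How far from the reference value does each one stand, and in which direction?

The setting, unless another is named: electronic energy, B3LYP-D3(BJ)/def2-SVP, the gas phase, with a barrier measured from the separated molecules. As the reference for these notes, the calculation gives a barrier that comes to 11.0 kcal/mol in electronic energy above the separated molecules at B3LYP-D3(BJ)/def2-SVP in the gas phase.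

Now the levels without a dispersion term, one basis set after the other. The first single point comes out with a barrier that comes to 22.3 kcal/mol in electronic energy above the separated molecules at B3LYP/6-31G(d)//B3LYP-D3(BJ)/def2-SVP in the gas phase. The next one yields a barrier that comes to 22.4 kcal/mol in electronic energy above the separated molecules at B3LYP/def2-SVP//B3LYP-D3(BJ)/def2-SVP in the gas phase.

Then the levels that carry the reference level's dispersion term. Here the single points yield a barrier that comes to 10.9 kcal/mol in electronic energy above the separated molecules at B3LYP-D3(BJ)/6-31G(d)//B3LYP-D3(BJ)/def2-SVP in the gas phase. Next on the list comes a barrier that comes to 16.1 kcal/mol in electronic energy above the separated molecules at B3LYP-D3(BJ)/def2-TZVP//B3LYP-D3(BJ)/def2-SVP in the gas phase. One level remains, and it brings a barrier that comes to 19.7 kcal/mol in electronic energy above the separated molecules at ωB97X-D/def2-TZVP//B3LYP-D3(BJ)/def2-SVP in the gas phase.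

Now the energy of the whole step, in the same order of levels. The reference entry is a -47.6 kcal/mol reaction energy in electronic energy between the separate, relaxed molecules of the two sides at B3LYP-D3(BJ)/def2-SVP in the gas phase. The first two single points give a -36.4 kcal/mol reaction energy in electronic energy between the separate, relaxed molecules of the two sides at B3LYP/6-31G(d)//B3LYP-D3(BJ)/def2-SVP in the gas phase and a -37.3 kcal/mol reaction energy in electronic energy between the separate, relaxed molecules of the two sides at B3LYP/def2-SVP//B3LYP-D3(BJ)/def2-SVP in the gas phase. The next two yield a -46.7 kcal/mol reaction energy in electronic energy between the separate, relaxed molecules of the two sides at B3LYP-D3(BJ)/6-31G(d)//B3LYP-D3(BJ)/def2-SVP in the gas phase and a -38.6 kcal/mol reaction energy in electronic energy between the separate, relaxed molecules of the two sides at B3LYP-D3(BJ)/def2-TZVP//B3LYP-D3(BJ)/def2-SVP in the gas phase. The list closes with a -47.6 kcal/mol reaction energy in electronic energy between the separate, relaxed molecules of the two sides at ωB97X-D/def2-TZVP//B3LYP-D3(BJ)/def2-SVP in the gas phase.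

Back to the barrier, this time as shifts against the reference, level by level. To begin, with B3LYP-D3(BJ)/def2-SVP as the reference, B3LYP/6-31G(d)//B3LYP-D3(BJ)/def2-SVP gives a barrier, counted from the separated molecules, that is 11.3 kcal/mol higher, in electronic energy in the gas phase. Next, with B3LYP-D3(BJ)/def2-SVP as the reference, B3LYP-D3(BJ)/6-31G(d)//B3LYP-D3(BJ)/def2-SVP moves the barrier, counted from the separated molecules, by no more than 0.1 kcal/mol, in electronic energy in the gas phase: the two values count as about the same. On the following entry, with B3LYP-D3(BJ)/def2-SVP as the reference, B3LYP-D3(BJ)/def2-TZVP//B3LYP-D3(BJ)/def2-SVP gives a barrier, counted from the separated molecules, that is 5.1 kcal/mol higher, in electronic energy in the gas phase. For the final level, with B3LYP-D3(BJ)/def2-SVP as the reference, ωB97X-D/def2-TZVP//B3LYP-D3(BJ)/def2-SVP gives a barrier, counted from the separated molecules, that is 8.7 kcal/mol higher, in electronic energy in the gas phase.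

What does the dispersion term itself do to this barrier? At B3LYP-D3(BJ)/def2-SVP, in electronic energy, the D3(BJ) dispersion term lowers the barrier, counted from the separated molecules, by 11.4 kcal/mol.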